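`C[N+:1](=[CH2:3])[CH2-:2].C1CC1[C:4]#[CH:6]`

How do I follow this reaction from the two starting molecules to the new ring?

Begin with the ring of atoms in which the bonds change: the reacting atoms form a ring of five, with N1, C2 and C3 from one molecule and C4 and C6 from the other. Here is the reaction as drawn: `C[N+:1](=[CH2:3])[CH2-:2].C1CC1[C:4]#[CH:6]>>C[N:1]1[CH2:3][CH:6]=[C:4](C2CC2)[CH2:2]1`. The step drawn here, read from left to right, is a 1,3-dipolar cycloaddition of an azomethine ylide to an alkyne.

Read the two partners slowly. In `C[N+:1](=[CH2:3])[CH2-:2]`, N1 carries a methyl group and a formal positive charge; it is joined by a double bond to the methylene carbon C3 and by a single bond to C2, a methylene end with a formal negative charge. In `C1CC1[C:4]#[CH:6]`, C4 and C6 share a triple bond; C4 carries the cyclopropyl group and C6 carries one hydrogen.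

Now the right-hand side of the drawing. Two bonds form: C3-C6 closes the ring on one side, and C2-C4 closes it on the other. C3-N1 drops to a single bond. C6-C4 is drawn triple on the left and double on the right. In `C[N:1]1[CH2:3][CH:6]=[C:4](C2CC2)[CH2:2]1`, N1 keeps its methyl group and C4 keeps the cyclopropyl group.

The drawing ends there; the path between its two sides comes from the calculation, and two conventions go with it. Here the level is B3LYP-D3(BJ)/def2-SVP in the gas phase, energies are told in electronic energy and a barrier is measured from the complex of the two partners, save where something else is named. Charges are IAO charges and bond orders are Wiberg bond orders in the IAO basis.

Where on the path does the transition state lie? The transition state comes at 24% of the stretch of the path in which the bonds change. How high is the barrier? The calculation finds a barrier that comes to 3.1 kcal/mol above the complex of the two partners, in electronic energy at B3LYP-D3(BJ)/def2-SVP in the gas phase. Beside it stands a barrier that comes to 4.3 kcal/mol above the complex of the two partners, in electronic energy at ωB97M-V/def2-TZVP//B3LYP-D3(BJ)/def2-SVP in the gas phase.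

How far have the bond changes come at the transition state? Judged by how far the bond changes have come at the transition state, 18% on average (under 40% early, over 60% late), the transition state is early; the per cent of the stretch says where it lies on the way, which is another measure. Which of the two new bonds, C3-C6 or C2-C4, has come further there? At the transition state, C3-C6 and C2-C4 are about equally far along.

Now go along the path with your eye on C3-C6 and C2-C4. Once 24% of the stretch of the path in which the bonds change lies behind, the electronic energy at B3LYP-D3(BJ)/def2-SVP in the gas phase has come to 3.1 kcal/mol above the complex of the two partners; C3-C6 measures 2.52 Å (bond order 0.20), C2-C4 measures 2.53 Å (0.19).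

Do these two bonds change together or one after the other? Along the path C3-C6 and C2-C4 change together. Along the path the bonds change in one stage. Where does each bond reach half of its change? C3-C6 reaches half of its change at 49% of the stretch of the path in which the bonds change, and C2-C4 reaches half of its change at 50% of that stretch.

Stay with C3-C6 and C2-C4 at a second point of the path. Once 97% of the stretch of the path in which the bonds change lies behind, the electronic energy at B3LYP-D3(BJ)/def2-SVP in the gas phase has come to 65.0 kcal/mol below the complex of the two partners; C3-C6 measures 1.62 Å (bond order 0.97), C2-C4 measures 1.61 Å (0.94). From the point at 97% of that stretch the energy has 15.6 kcal/mol yet to fall to the minimum at the product end of the path. The step has a reaction energy that comes to -80.6 kcal/mol between the minima at the two ends of the path, in electronic energy at B3LYP-D3(BJ)/def2-SVP in the gas phase.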